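You are looking over a forecaster's shoulder today, so begin with what it had in front of it. It could see the structures, the bonds that change, the level, the medium and what was asked. It could not see a single number from the calculation. Here is the step as drawn: `CC(C)O[C:2](=[O:6])[CH:9]=[C:7]=[O:3].FC(F)(F)[C:1]#[CH:4]>>CC(C)O[c:2]1[o:6][cH:4][c:1](C(F)(F)F)[c:7](=[O:3])[cH:9]1`.

The step drawn here, read from left to right, is a [4+2] cycloaddition of an alpha-oxoketene with an alkyne to a 4H-pyran-4-one.

Let us name the players: partner A is `CC(C)O[C:2](=[O:6])[CH:9]=[C:7]=[O:3]`, which bears C2, O3, O6, C7 and C9, and partner B is `[CH:4]#[C:1]C(F)(F)F`, which bears C1 and C4. Read partner A along its chain. C2 carries the isopropoxy group and is double-bonded to O6. C9 links C2 to C7, and C7 is double-bonded to O3. In partner B, C1 carries the trifluoromethyl group and is triple-bonded to C4. Two bonds form, O6-C4 and C7-C1. The product holds a six-membered ring.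

What would you say from these drawings alone? The forecaster reasoned that C7 would be the most electrophilic site in the system. The forecaster argued that the bond to C7 should be substantially formed at the transition state. C7-C1 should therefore be the short contact of the pair. The forecaster judged O6 a weak nucleophile in its ester carbonyl. O6-C4 should stay noticeably longer than C7-C1 at the transition state.

What about the height of the climb? The forecaster thought the trifluoromethyl group would make the alkyne a poorer partner for the ketene. The isopropoxy group on C2 should offset part of that. The alkyne should also pay to bend its substituents. The forecaster inferred a value for the barrier from these effects. And the look of the transition state? It should be central, midway between reactants and product.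

Now you can open the calculation. Before any energy, you need the ground rules: barriers are counted from the separated molecules; unless something else is named they are given in electronic energy, in the gas phase, at ωB97M-V/def2-TZVP//B3LYP-D3(BJ)/def2-SVP.

Start with the price of reshaping the two molecules. The electronic distortion energy of partner A at B3LYP-D3(BJ)/def2-SVP in the gas phase, 14.0 kcal/mol, and that of partner B, 13.5 kcal/mol, are about the same. How does that price meet the attraction between them? The 14.0 kcal/mol of electronic energy to distort partner A, the 13.5 kcal/mol of electronic energy to distort partner B and the electronic interaction energy of -10.5 kcal/mol between them add up to the barrier of 17.0 kcal/mol in electronic energy above the separated molecules at B3LYP-D3(BJ)/def2-SVP in the gas phase.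

That is the account at the geometry level. For the climb itself, the calculation gives a 24.6 kcal/mol barrier in electronic energy above the separated molecules at ωB97M-V/def2-TZVP//B3LYP-D3(BJ)/def2-SVP in the gas phase. The blind forecast of 23.0 kcal/mol for the barrier in electronic energy above the separated molecules at ωB97M-V/def2-TZVP//B3LYP-D3(BJ)/def2-SVP in the gas phase came out 1.6 kcal/mol too low, which counts as a hit. And the step as a whole? It comes with a -47.8 kcal/mol reaction energy in electronic energy between the separate, relaxed molecules of the two sides at ωB97M-V/def2-TZVP//B3LYP-D3(BJ)/def2-SVP in the gas phase.

Next, go to the two new contacts, one at a time. Take the oxygen end, where the optimised structure has O6-C4 measuring 2.06 Å at the transition state. The forecast of 2.45 Å for O6-C4 came out 0.39 Å too long. Now the carbon end, where you find C7-C1 measuring 2.20 Å. The forecast of 2.05 Å for C7-C1 came out 0.15 Å too short, which counts as a hit. For scale, set beside these O6-C4 measuring 1.35 Å at the product end of the path and C7-C1 measuring 1.49 Å.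

Lengths are one ruler, and you have a second one. By bond order is meant the Wiberg bond order in the IAO basis, by charge the IAO charge, at B3LYP-D3(BJ)/def2-SVP. The two new bonds show an O6-C4 bond order of 0.25 at the transition state and a C7-C1 bond order of 0.26. Inside partner A, you can read a C2-C9 bond order of 1.18, an O6-C2 bond order of 1.52 and a C9-C7 bond order of 1.47. The remaining two are a C4-C1 bond order of 2.46 and a C7-O3 bond order of 2.00.

What do the two alkyne carbons do? They start with -0.12 e on C4 at the reactant end of the path and -0.10 e on C1. In the computed structure of the climb's summit, they carry 0.00 e on C4 at the transition state and -0.19 e on C1.

Now step back and look at the whole path. Along the path the bonds change in one stage. So how far has each new bond come? O6-C4 stands at 23% of its change in bond order at the transition state, and C7-C1 stands at 25% of its change in bond order. C7-C1 and O6-C4 are about equally far along at the transition state. On average the two forming bonds stand at 24% of their change in bond order at the transition state. The blind forecast that the transition state would be central does not hold: the transition state is early.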